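Take a look at the step as drawn: `C1C[CH:2]N(S(=O)(=O)c2ccc(NC(c3cc(C(F)(F)F)nn3C)=O)cc2)CC1.N#C[CH:4]=[CH2:3]>>c1(cc(n(C)n1)C(Nc1ccc(S(N2[C@@H:2]([CH2:3][CH:4]C#N)CCCC2)(=O)=O)cc1)=O)C(F)(F)F`. What sits around the reacting atoms? The substrate carries a six-membered ring with one nitrogen in it, and a sulfonyl group stands on that nitrogen. C2 is the radical carbon of this ring, bonded directly to the nitrogen. In the acrylonitrile, C3 is the methylene end and C4 carries the cyano group. What has to change? One bond forms, C2-C3, and C3-C4 drops to a single bond. In the product the unpaired electron sits on C4.

In kind, the step is an addition of a carbon radical to an alkene that carries an acceptor group.

What would you expect from the structures alone? The forecaster reasoned that the sulfonyl group would draw away much of the nitrogen lone pair, but that the radical at C2 would stay more electron-rich than the alkene. That polar match should lower the barrier, and the open terminal carbon C3 should help too. Against this, the forecaster argued that C2 would have to pyramidalise at some cost in energy. The forecaster pictured the partners bound to each other in the gas phase, and it reasoned that giving up part of that binding would raise the barrier. The forecaster expected a clearly exothermic step with an early transition state, and it reasoned that the forming C2-C3 bond would be long there.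

So how long is the forming bond? The optimised structure has C2-C3 of length 2.30 Å in the transition state. The forecast of 2.30 Å for C2-C3 came out right to the printed digit. For the alkene bond, you can set three pictures side by side: C3-C4 measuring 1.33 Å at the start of the path, C3-C4 measuring 1.36 Å at the saddle and C3-C4 measuring 1.49 Å at the product end of the path. The new bond appears in the last of these pictures as C2-C3 measuring 1.55 Å in the path's last minimum.

How high is the barrier? OrbMol v2 (a neural network potential) produced the energies and coordinates. The scale is gas-phase electronic energy, from the complex of the two partners. The calculation shows a 6.0 kcal/mol barrier. The blind forecast of 7.5 kcal/mol for the barrier turned out 1.5 kcal/mol too high. And where does the step finish? You arrive at a -18.6 kcal/mol reaction energy, between the path's two minima. The start is one located arrangement of the partners, in one conformer, which need not be the lowest. The potential mimics ωB97M-V in def2-TZVPD.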